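Read off the drawn structures, the step is `C[Si](C)(C)c1cc[c:4]([C:9](=O)[N:1]=[N+:5]=[N-:2])cc1>>C[Si](C)(C)c1cc[c:4]([N:1]=[C:9]=O)cc1.[N:5]#[N:2]`. As drawn, from left to right, this step is a Curtius rearrangement.

What sits on and next to the reacting atoms? C9 is a carbonyl carbon with three partners: a doubly bonded oxygen, the ring carbon C4 and the nitrogen N1. From N1 runs a chain of three nitrogens, the azide group. N1 is doubly bonded to N5, which carries a formal positive charge, and N5 is doubly bonded to the terminal N2, which carries a formal negative charge. No hydrogen sits on C9, N1, N5 or N2.

What does the benzene ring carry? It has two substituents, para to each other. C4 bears the carbonyl group, and the ring carbon across from C4 bears the trimethylsilyl group, a silicon atom with three methyl groups. That group stands on no reacting atom, and two ring carbons lie on each side between it and C4.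

How many molecules take part? The reactant is a single molecule, an acyl azide, and it gives two products, an aryl isocyanate and dinitrogen.

Which bonds are lost? C4-C9 breaks, and N1-N5 breaks.

What is new? C4-N1 forms, and the ring now bears nitrogen directly, with the trimethylsilyl group still para to it. C9-N1 rises to a double bond, and C9 now bears N1 and its oxygen alone. N5-N2 rises to a triple bond, in a neutral molecule free of formal charges.

On geometries from B3LYP-D3(BJ)/def2-SVP throughout: electronic energies in the gas phase, with barriers from the reactant at its lowest located minimum. This step's barrier reads 36.0 kcal/mol at M06-2X/def2-TZVP and 31.8 kcal/mol at ωB97M-V/def2-TZVP, a move by -4.2 kcal/mol. Among the 203 steps of its class computed alike the median move is -3.8 kcal/mol; between -4.3 kcal/mol and -3.4 kcal/mol lie eight of ten: this step lies inside that span. A next step of this class computed alike: its barrier at M06-2X/def2-TZVP plus the class's median, give or take 0.5 kcal/mol, is what to expect at ωB97M-V/def2-TZVP: it held in eight of ten or more of these steps. Tried on this step: 32.2 kcal/mol expected, 31.8 kcal/mol found at ωB97M-V/def2-TZVP: off by 0.4 kcal/mol, inside the allowance.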